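`C[C@@H](O)[CH2:6][CH:9]=O`

All four cases share one reacting end: a formyl group, C9 with its hydrogen H9 and its oxygen, joined to C6, which carries H6 and the group that varies. On C6 the series places the 1-hydroxyethyl group in `C[C@@H](O)[CH2:6][CH:9]=O`, the dimethylamino group in `CN(C)[CH2:6][CH:9]=O`, the hydroxymethyl group in `O=[CH:9][CH2:6]CO` and the methoxymethyl group in `COC[CH2:6][CH:9]=O`. The change is of one kind throughout: H6 leaves C6, H9 leaves C9, and the two hydrogens depart as one molecule of dihydrogen, as `CN(C)[CH2:6][CH:9]=O>>CN(C)[CH:6]=[C:9]=O.[H][H]` shows for the dimethylamino member. In terms of bonds, H6-H9 forms, C6-H6 and C9-H9 break, and C6-C9 gains double-bond character. The organic product is a ketene that still carries the varied group on C6. The reacting atoms C6, H6, H9 and C9 form a ring of four atoms at the transition state, and that ring is common to all four members.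

The members differ at the group on C6 alone, and the atom that this group binds to C6 sorts them. The dimethylamino member stands apart: its nitrogen is bonded directly to C6, a reacting atom. In the other three a carbon is bonded to C6, and that carbon bears an oxygen, one carbon removed from the reacting atoms. The hydroxymethyl and 1-hydroxyethyl groups carry a hydroxyl on that carbon, whereas the methoxymethyl group has a methyl on its oxygen in place of the hydroxyl hydrogen. The 1-hydroxyethyl group differs from the hydroxymethyl group by a methyl on the carbon that bears the hydroxyl.

From the structures alone one might try to rank the barriers. The forecaster expected positive character to build at C9 as the formyl hydrogen departed as the hydridic partner. The forecaster thought that the ranking would depend on how each group copes with that arrangement. The forecaster expected that the nitrogen lone pair of the dimethylamino group would conjugate with the forming double bond and with C9, and that this member would lie lowest. The forecaster reasoned that the hydroxyl hydrogen of the hydroxymethyl and 1-hydroxyethyl groups could reach the carbonyl oxygen, and that this contact would strengthen as that oxygen took on negative character. The forecaster judged that the extra methyl of the 1-hydroxyethyl group would help the forming double bond, and that this member would come below the hydroxymethyl member. The forecaster argued that the ether oxygen of the methoxymethyl group could lend no hydrogen and would sit too far away to conjugate, and that this member would come highest as the nearest thing to an unassisted alkyl case.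

The calculation now speaks to that sequence, and its energies need a common footing. Barriers are counted from the minimum at the reactant end of the path; unless something else is named they are given in electronic energy, in the gas phase, at ωB97M-V/def2-TZVP//B3LYP-D3(BJ)/def2-SVP. On the sequence of the four barriers, the blind forecast that the barriers would rise in the order the dimethylamino member, the 1-hydroxyethyl member, the hydroxymethyl member and the methoxymethyl member holds as far as the calculation tells them apart: in rising order of the barrier in electronic energy above the minimum at the reactant end of the path at ωB97M-V/def2-TZVP//B3LYP-D3(BJ)/def2-SVP in the gas phase: the dimethylamino member, 82.7 kcal/mol; the hydroxymethyl member, 84.5 kcal/mol, and the methoxymethyl member, 84.6 kcal/mol, and the 1-hydroxyethyl member, 85.3 kcal/mol, about the same. The barriers span a range of 2.6 kcal/mol between the lowest and the highest value of the barrier in electronic energy above the minimum at the reactant end of the path at ωB97M-V/def2-TZVP//B3LYP-D3(BJ)/def2-SVP in the gas phase in the series.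

Which other quantity shifts from member to member beside the barrier? The energy of the whole elimination is the plain place to start, with the aldehyde at one end of the path and the ketene and dihydrogen at the other. In rising order of the reaction energy in electronic energy between the minima at the two ends of the path at ωB97M-V/def2-TZVP//B3LYP-D3(BJ)/def2-SVP in the gas phase: the methoxymethyl member, 33.5 kcal/mol; the 1-hydroxyethyl member, 34.8 kcal/mol, and the hydroxymethyl member, 34.9 kcal/mol, about the same; the dimethylamino member, 37.1 kcal/mol.

The transition states come next, and any statement on how far a bond has come needs a definition. By bond order is meant the Wiberg bond order in the IAO basis, at B3LYP-D3(BJ)/def2-SVP. On position along the path, the transition state is central in all four members. For the two members with a nitrogen or a branched group on C6, the three forming and breaking bonds have made 49% of their change in bond order on average at the transition state of the 1-hydroxyethyl member, and the three forming and breaking bonds have made 50% of their change in bond order on average at the transition state of the dimethylamino member. In the remaining two, the three forming and breaking bonds have made 45% of their change in bond order on average at the transition state of the hydroxymethyl member, and the three forming and breaking bonds have made 45% of their change in bond order on average at the transition state of the methoxymethyl member.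

Each bond of the ring can now be taken by itself, beginning at C6. In rising order of the length of C6-H6 at the transition state: the 1-hydroxyethyl member, 1.66 Å; the hydroxymethyl member, 1.79 Å, and the methoxymethyl member, 1.79 Å, about the same; the dimethylamino member, 1.85 Å. At the formyl carbon the distance of interest belongs to the bond to H9: in rising order of the length of C9-H9 at the transition state: the hydroxymethyl member, 1.24 Å, and the methoxymethyl member, 1.24 Å, about the same; the dimethylamino member, 1.30 Å; the 1-hydroxyethyl member, 1.35 Å. A third distance lies between the two departing hydrogens: in rising order of the length of H6-H9 at the transition state: the 1-hydroxyethyl member, 1.04 Å; the dimethylamino member, 1.08 Å, and the hydroxymethyl member, 1.09 Å, and the methoxymethyl member, 1.09 Å, about the same.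

How evenly do the bonds change within each transition state? In rising order of the synchronicity at the transition state: the hydroxymethyl member, 0.63, and the methoxymethyl member, 0.63, and the dimethylamino member, 0.66, about the same; the 1-hydroxyethyl member, 0.77.

Each member also has its own ordering among the bonds of the ring. One case allows a full sequence of the three: C6-H6 is further along than C9-H9 at the transition state of the dimethylamino member, and C9-H9 is further along than H6-H9 at the transition state of the dimethylamino member. Two comparisons can be stated for each remaining member. At the transition state of the 1-hydroxyethyl member, H6-H9 is less advanced than C6-H6, and at the transition state of the 1-hydroxyethyl member, C9-H9 is less advanced than C6-H6. At the transition state of the hydroxymethyl member, C6-H6 is further along than H6-H9, and at the transition state of the hydroxymethyl member, C9-H9 is less advanced than C6-H6. At the transition state of the methoxymethyl member, C6-H6 is further along than H6-H9, and at the transition state of the methoxymethyl member, C9-H9 is less advanced than C6-H6.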